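The reaction as drawn is `O=[N+]([O-])c1cccc([C@H:4]2[CH:9]=[CH:2][CH2:6][S@:7](=O)[O:3]2)c1>>O=[N+]([O-])c1cccc(/[CH:4]=[CH:9]/[CH:2]=[CH2:6])c1.O=[S:7]=[O:3]`: on the left stands a sultine whose carbon C4 bears one hydrogen, the ring oxygen O3 and a phenyl ring, and that phenyl ring carries a nitro group meta to C4. As drawn, from left to right, this step is a retro-hetero-Diels-Alder loss of sulfur dioxide from a sultine to a diene. The sultine ring has six members: C4, C9, C2, C6, S7 and O3. Next to C4 stands C9, a ring carbon with one hydrogen, and C9 is joined by the ring's double bond to C2, which also bears one hydrogen. C6 is a methylene group between C2 and S7. The sulfur S7 is bonded to C6 and O3 and carries a third substituent, an oxygen outside the ring, joined by a double bond. C4 and S7 are both stereocentres as drawn. Two bonds break, C6-S7 and C4-O3, and these are the two links between the sulfur unit and the carbon chain. C6-C2 rises to a double bond, C9-C4 rises to a double bond and O3-S7 rises to a double bond, while C2-C9 drops to a single bond. No bond of the nitrophenyl group changes. What is new in the diene is an open chain of four carbons with a methylene end at C6 and the nitrophenyl group on C4, the C4-C9 double bond drawn trans; the sulfur S7 departs bearing two oxygens and no carbon. On geometries from B3LYP-D3(BJ)/def2-SVP throughout: electronic energies in the gas phase, with barriers from the reactant at its lowest located minimum. This step's barrier is 15.9 kcal/mol at B3LYP-D3(BJ)/def2-SVP and 21.7 kcal/mol at ωB97M-V/def2-TZVP: it moves by +5.8 kcal/mol. Among the 82 steps of its class computed alike the median move is +5.3 kcal/mol; between +3.5 kcal/mol and +8.0 kcal/mol lie eight of ten: this step lies inside that span. The barrier at B3LYP-D3(BJ)/def2-SVP with the class's median added came within 2.7 kcal/mol of the barrier at ωB97M-V/def2-TZVP in eight of ten or more of these steps: allow for as much on a next step of the class. For this step too the sum came within the allowance: 21.2 kcal/mol, 0.5 kcal/mol from its barrier at ωB97M-V/def2-TZVP; with nothing added the two barriers lie 5.8 kcal/mol apart; this step is itself among the 82 steps counted.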